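Which bonds have to be made and broken in `CC[C:5](=[CH2:1])[CH:8]=[O:3].C1[CH:6]=[CH:4]1>>CC[C:5]1=[CH:8][O:3][C@H:4]2C[C@H:6]2[CH2:1]1`?

As drawn, from left to right, this step is a hetero-Diels-Alder reaction of a heterodiene with an alkene. The two bonds to make are C1-C6 and O3-C4: one joins the molecules carbon to carbon, the other oxygen to carbon. No bond breaks outright. C1-C5 drops to a single bond, C8-O3 drops to a single bond, and C6-C4 drops to a single bond, while C5-C8 rises to a double bond. The heterodiene is `[CH2:1]=[C:5]([CH:8]=[O:3])CC`, an aldehyde whose chain runs C1, C5, C8, O3: C1 is a terminal methylene, C5 carries an ethyl group, and C8 is the aldehyde carbon with its hydrogen. The alkene is `[CH:4]1=[CH:6]C1`, cyclopropene: C6 and C4 each carry one hydrogen, and a methylene group bonded to both closes the three-membered ring. In the product `CC[C:5]1=[CH:8][O:3][C@H:4]2C[C@H:6]2[CH2:1]1`, a new six-membered ring shares C6-C4 with the three-membered ring; C4 now bears O3, and C6 bears C1.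

In this class two molecules meet at the saddle point; its barriers here are measured from the separated molecules, at B3LYP-D3(BJ)/def2-SVP, on that level's own geometries and harmonic frequencies, each gas ideal at 1 atm, 298.15 K. To the electronic barrier are added the changes in zero-point energy and thermal enthalpy and the entropy term, which is minus the temperature times the change in entropy. The electronic barrier of this step, 8.3 kcal/mol, becomes 21.9 kcal/mol in free energy: the correction amounts to +13.6 kcal/mol. By itself the entropy term is +13.1 kcal/mol: two molecules that moved freely are one unit at the saddle point, and that motion is now vibration. Four in five of 153 counted steps of the class show a correction from +13.8 kcal/mol to +15.5 kcal/mol, median +14.6 kcal/mol; this step's correction lies under that range. With 14.6 kcal/mol added, the electronic barrier met the barrier in free energy within 0.9 kcal/mol in at least four of five counted steps; the same serves for a further step of the class. Applied here the rule yields 22.9 kcal/mol, the calculation 21.9 kcal/mol; that leaves 1.0 kcal/mol, which is outside the margin.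

How often such an estimate holds was counted on some computed cases of the class; for further cases it may hold less often.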